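`C[B:6](C)[C@H:7]1[CH:4]=[CH:3][CH:1]=[C:5]1C1CC1>>C[B:6](C)[C@@H:4]1[CH:7]=[C:5](C2CC2)[CH:1]=[CH:3]1`

`C[B:6](C)[C@@H:7]1[CH:4]=[CH:3][CH:1]=[C:5]1c1cccc(F)c1>>C[B:6](C)[C@H:4]1[CH:7]=[C:5](c2cccc(F)c2)[CH:1]=[CH:3]1`

Taken from left to right as drawn, the one reaction is a [1,5]-sigmatropic shift of a boryl group around a cyclopentadiene ring and so is the other.

Same in both: a five-membered carbon ring made of C1, C3, C4, C5 and C7, plus a boron, B6, that carries two methyl groups. The labels are shared, so one account covers both members. On the left-hand side of each reaction, B6 is bonded to C7, the ring carbon with no ring double bond, and C7 also bears a hydrogen. On the right-hand side, B6 is bonded to C4, which now has that role and bears its own hydrogen. So B6-C4 forms and B6-C7 breaks. Inside the ring, C7-C5 rises to a double bond and so does C3-C1, while C4-C3 drops to a single bond and so does C1-C5.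

The one thing changed is the group on C5. The cyclopropyl member has a three-membered carbon ring there, and the 3-fluorophenyl member has a benzene ring with fluorine meta to the attachment point. On both sides the group is on C5, an atom of C7-C5 and C1-C5. C5 is next to C7, the carbon that holds boron on the left-hand side. On the right-hand side, boron is on C4, and C7 stands between C4 and C5.

Two reaction energies within 1.0 kcal/mol of each other are too close to call; otherwise the more negative one is named as the lower; one definition serves both members: right-hand side less left-hand side, taken between the reactant and the product, each at its lowest located minimum; structures are not part of the comparison: reactants and products are those of B3LYP-D3(BJ)/def2-SVP, and so are the harmonic frequencies; the level B3LYP-D3(BJ)/def2-SVP and the gas phase are common to the four reaction energies; in the zero-point-corrected energy each molecule's electronic energy is raised by the zero-point energy of its harmonic vibrations.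

For the reaction energy in electronic energy the calculation returns 1.1 kcal/mol for the cyclopropyl member and 2.6 kcal/mol for the 3-fluorophenyl member; the two differ by 1.5 kcal/mol, with the cyclopropyl member the lower.

The cyclopropyl member has a reaction energy of 1.1 kcal/mol in the zero-point-corrected energy, the 3-fluorophenyl member one of 2.5 kcal/mol; the cyclopropyl member's reaction energy is the lower of the two, by 1.4 kcal/mol.

The difference, the 3-fluorophenyl member's reaction energy less the cyclopropyl member's, is what a formal exchange would cost or give: the 3-fluorophenyl member's reaction forwards together with the cyclopropyl member's backwards.

As the kind of energy changes, the cyclopropyl member's reaction energy shifts by 0.0 kcal/mol, the 3-fluorophenyl member's by -0.1 kcal/mol; the difference between the two changes by 0.1 kcal/mol, from +1.5 kcal/mol to +1.4 kcal/mol.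

Within the class (65 counted pairs from 50 reactions), one reaction energy shifts by 0.1 kcal/mol and a pair's difference by 0.1 kcal/mol (median sizes); in eight pairs out of ten the difference changes by 0.3 kcal/mol at most; for the 47 pairs that can be ranked in electronic energy, the ranking in the zero-point-corrected energy is the same in 47, reversed in none and too close to call in none; this pair is part of that count.

If the pair is a new one of this class, the difference in electronic energy serves as the estimate in the zero-point-corrected energy, to within 0.3 kcal/mol eight times out of ten; of the 47 ranked pairs the ranking survives in 47; single reaction energies are shifted no more than differences in this class: 0.1 kcal/mol against 0.1 kcal/mol in the median; what is measured is the change of the kind of energy, not the error of the harmonic treatment.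

This pair: a change of 0.1 kcal/mol in the difference, within the 0.3 kcal/mol that covers eight pairs in ten; in electronic energy as in the zero-point-corrected energy, the lower reaction energy belongs to the cyclopropyl member.

How often such an estimate holds was counted on some computed cases of the class; for further cases it may hold less often.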